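In `C[C:1]#[N+:9][N-:8][C:3](CC#N)=[CH2:2]>>C[C:1]1=[N:9][N:8]=[C:3](CC#N)[CH2:2]1`, C1 bears a methyl group, C3 bears a cyanomethyl group, and C2 is a terminal methylene carbon. As drawn, from left to right, this step is a 1,5-electrocyclisation of an N-vinyl nitrile imine. The reactant `[CH2:2]=[C:3](CC#N)[N-:8][N+:9]#[C:1]C` is an open chain: C1 is triply bonded to N9, which carries a formal positive charge; N9 is joined to N8, which carries a formal negative charge; N8 is singly bonded to C3; and C3 is doubly bonded to C2. The product `C[C:1]1=[N:9][N:8]=[C:3](CC#N)[CH2:2]1` is a neutral ring of five atoms: C1, N9, N8, C3 and C2. The new bond is C1-C2, a single bond that closes this ring, and no bond breaks. C1-N9 is drawn as a double bond in the product, N8-C3 rises to a double bond, and C3-C2 drops to a single bond. One set of geometries, optimised at B3LYP-D3(BJ)/def2-SVP, serves both levels; the comparison is of electronic energies in the gas phase; reaction energies are differences between the reactant and the product, each at its lowest located minimum. This step's reaction energy reads -36.2 kcal/mol at B3LYP/def2-SVP and -37.3 kcal/mol at B3LYP-D3(BJ)/def2-SVP, a shift of -1.1 kcal/mol. Within the class, over 133 counted steps, the median shift is -1.5 kcal/mol, with eight of ten between -2.1 kcal/mol and -0.7 kcal/mol; among those counted, this step lies inside that span. With a further step of this class in hand, take 1.5 kcal/mol off its reaction energy at B3LYP/def2-SVP to estimate the one at B3LYP-D3(BJ)/def2-SVP, give or take 0.8 kcal/mol (how far the span above reaches from its median); what the margin covers is the shift's spread among the counted steps, not the error of either level. For this step the rule yields -36.2 kcal/mol less 1.5 kcal/mol, that is -37.7 kcal/mol; the value computed at B3LYP-D3(BJ)/def2-SVP is -37.3 kcal/mol, a gap of 0.4 kcal/mol, inside the margin. B3LYP-D3(BJ)/def2-SVP puts this step's reaction energy too high: on the same geometries ωB97M-V/def2-TZVP gives -47.9 kcal/mol.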